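A forecaster working from the drawing alone could see the two reacting molecules, the bonds that change, the level and the medium; it could see no number of the calculation. The reaction as drawn is `C/[N+:1]([CH2-:2])=[CH:9]/[C:7](C)=O.CO[CH:8]=[CH2:6]>>CO[C@@H:8]1[C@@H:9]([C:7](C)=O)[N:1](C)[CH2:2][CH2:6]1`. As drawn, from left to right, this step is a 1,3-dipolar cycloaddition of an azomethine ylide to an alkene. Partner A is `[CH2-:2]/[N+:1](C)=[CH:9]\[C:7](C)=O`, which bears N1, C2, C7 and C9, and partner B is `[CH2:6]=[CH:8]OC`, which bears C6 and C8. In partner A, N1 stands between C2 and C9 and carries a methyl group and the formal positive charge. C2 is a methylene end with the formal negative charge, while C9 is double-bonded to N1 and bears the acetyl group through C7. In partner B, C8 carries the methoxy group and is double-bonded to C6, the terminal methylene carbon. Two new bonds must form. C2-C6 joins the methylene end of partner A to the terminal carbon of partner B, and C9-C8 joins the acetyl-bearing carbon to the methoxy-bearing carbon. The drawn product is a five-membered ring of one nitrogen and four carbons, with the acetyl and methoxy groups on neighbouring ring carbons.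

The forecaster reasoned that the acetyl group on C9 would delocalize the carbanion character of partner A. It reasoned that C2 would carry most of the nucleophilic charge, which is probably mistaken: in this ylide that charge should lie mainly on C9 and the acetyl oxygen. It thought that C6 would be the nucleophilic end of partner B and that C8 would be its electrophilic site. From its premise about C2, the forecaster concluded that joining C2 to C6 and C9 to C8 would couple like with like and would give no charge-matched pairing. It inferred that the donor-acceptor interaction across the two new bonds would be weak in this orientation. The forecaster argued that an enol ether would be a poor partner for a stabilized ylide, since no strong frontier orbital match should be available. It concluded that the barrier should be shaped by this weak match. The forecaster expected C2-C6 to be the more advanced bond and C9-C8 to be somewhat longer. It expected both bonds to stand well short of their product values, which would place the transition state in the central region.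

The level is ωB97M-V/def2-TZVP//B3LYP-D3(BJ)/def2-SVP in the gas phase and the energies are given in electronic energy, unless something else is named; a barrier is counted from the complex of the two partners. How high is the step? The calculation arrives at a 10.7 kcal/mol barrier in electronic energy above the complex of the two partners at ωB97M-V/def2-TZVP//B3LYP-D3(BJ)/def2-SVP in the gas phase. The blind forecast of 16.0 kcal/mol for the barrier in electronic energy above the complex of the two partners at ωB97M-V/def2-TZVP//B3LYP-D3(BJ)/def2-SVP in the gas phase came out 5.3 kcal/mol too high. The energy of the whole step appears as a reaction energy in electronic energy between the minima at the two ends of the path at ωB97M-V/def2-TZVP//B3LYP-D3(BJ)/def2-SVP in the gas phase that comes to -46.8 kcal/mol. On the cost of deformation, the electronic distortion energy of partner A at B3LYP-D3(BJ)/def2-SVP in the gas phase, 10.9 kcal/mol, is larger than that of partner B, 9.5 kcal/mol. Against these distortions stands an electronic interaction energy of -18.7 kcal/mol between the two distorted partners at the transition state at B3LYP-D3(BJ)/def2-SVP in the gas phase.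

What of the two new bonds? For the bond at the acetyl-bearing carbon, the computed geometry has a C9-C8 distance of 2.65 Å at the transition state. The forecast of 2.35 Å for C9-C8 came out 0.30 Å too short. For comparison there is a C9-C8 distance of 1.57 Å at the product end of the path. The methylene end comes next, with a C2-C6 distance of 2.12 Å at the transition state. The forecast of 2.25 Å for C2-C6 came out 0.13 Å too long, which counts as a hit. Beside it stands a C2-C6 distance of 1.52 Å at the product end of the path.

Lengths alone leave open how the electrons are shared out. The charges are IAO charges and the bond orders are of Wiberg's kind, in the IAO basis, at B3LYP-D3(BJ)/def2-SVP. The forming bonds appear as C9-C8 with a bond order of 0.19 at the transition state and C2-C6 with a bond order of 0.42. The remaining bonds of the list appear as C8-C6 with a bond order of 1.50, C9-C7 with a bond order of 1.22 and C2-N1 with a bond order of 1.33. Between the partners, partner A has taken up 0.04 e of charge at the transition state, and partner B has given up 0.04 e of charge at the transition state. Along the path the bonds change in one stage. Along the path C2-C6 changes before C9-C8. The calculation also assigns a synchronicity of 0.64 at the transition state.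

How far have the bonds come? C9-C8 has made 19% of its change in bond order at the transition state, and C2-C6 has made 41% of its change in bond order. On average the two forming bonds stand at 30% of their change in bond order. The blind forecast that the transition state would be central does not hold: the transition state is early.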